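How high is the barrier of this step, and how can one saddle point be quoted with several different numbers?

Start with the drawing: `C/[N:1]=[N+:3](\C)[N-:2]C(=O)C(F)(F)F.CS[C:4]#[CH:9]>>CS[C:4]1=[CH:9][N:2](C(=O)C(F)(F)F)[N:3](C)[N:1]1C`. On the three-nitrogen chain, N2 carries the trifluoroacetyl group, while N1 and N3 each carry a methyl group. N3 bears the formal positive charge and N2 the formal negative charge. On the alkyne, C4 carries the methylthio group and C9 carries a hydrogen. Two bonds form, N1-C4 and N2-C9, so the product has a ring of five atoms: N1, N3, N2, C9 and C4.

As drawn, from left to right, this step is a 1,3-dipolar cycloaddition of an azimine to an alkyne.

The forecaster reasoned that the methylthio group would push electron density onto C9 and leave C4 as the electrophilic end. It reasoned that the trifluoroacetyl group would make N2 the electrophilic end and leave N1 the electron-rich one, a premise that is probably the wrong way round, since that group stabilises the negative charge on N2 and should leave N1 the electrophilic end. On that premise, the forecaster thought that both new bonds would pair the ends as their substituents favour. It also judged the azimine an easily distorted dipole, and it expected a barrier somewhat below that of an azide adding to an alkyne. The forecaster reasoned that two pi bonds would be traded for two sigma bonds. It argued that the dipole would lose its charge separation and that the azimine would be a high-energy starting point.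

Now to the height itself: what follows is electronic energy at ωB97M-V/def2-TZVP on geometries from B3LYP-D3(BJ)/def2-SVP in the gas phase wherever nothing else is named, with each barrier counted from the separated molecules. The calculation gives a 13.4 kcal/mol barrier in electronic energy above the separated molecules at ωB97M-V/def2-TZVP//B3LYP-D3(BJ)/def2-SVP in the gas phase. The blind forecast of 14.0 kcal/mol for the barrier in electronic energy above the separated molecules at ωB97M-V/def2-TZVP//B3LYP-D3(BJ)/def2-SVP in the gas phase was 0.6 kcal/mol too high, which counts as a hit.

Your second question begins with the zero of the count. The two molecules can also be counted from the complex they form, and from there the climb comes out as a 19.9 kcal/mol barrier in electronic energy above the complex of the two partners at ωB97M-V/def2-TZVP//B3LYP-D3(BJ)/def2-SVP in the gas phase. The gap between the two zeros can be read at the geometry's own level as well. Counted from the complex of the two partners the barrier in electronic energy at B3LYP-D3(BJ)/def2-SVP in the gas phase is 9.8 kcal/mol higher than counted from the separated molecules. One caution: in a basis of this size each partner borrows the other's basis functions once the two are close, which lowers the complex and the transition state by a few kcal/mol against the separated molecules (basis-set superposition).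

Now keep the structures as they stand and change only the method. With the saddle point and the minima on both sides kept as optimised at B3LYP-D3(BJ)/def2-SVP, the barrier in electronic energy above the separated molecules in the gas phase comes to 6.2 kcal/mol at B3LYP-D3(BJ)/def2-SVP, 12.8 kcal/mol at B3LYP-D3(BJ)/def2-TZVP, 5.2 kcal/mol at PBE0-D3(BJ)/def2-SVP, 16.4 kcal/mol at ωB97X-D/def2-TZVP and 13.4 kcal/mol at ωB97M-V/def2-TZVP. Each of these can be set against the geometry's own level. In the first comparison, going from B3LYP-D3(BJ)/def2-SVP to B3LYP-D3(BJ)/def2-TZVP//B3LYP-D3(BJ)/def2-SVP, in electronic energy in the gas phase, raises the barrier, counted from the separated molecules, by 6.6 kcal/mol. In the second, going from B3LYP-D3(BJ)/def2-SVP to PBE0-D3(BJ)/def2-SVP//B3LYP-D3(BJ)/def2-SVP, in electronic energy in the gas phase, moves the barrier, counted from the separated molecules, by 0.9 kcal/mol, which counts as about the same. In the third, going from B3LYP-D3(BJ)/def2-SVP to ωB97X-D/def2-TZVP//B3LYP-D3(BJ)/def2-SVP, in electronic energy in the gas phase, raises the barrier, counted from the separated molecules, by 10.2 kcal/mol.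

That leaves where the step leads. The path ends with a reaction energy in electronic energy between the minima at the two ends of the path at ωB97M-V/def2-TZVP//B3LYP-D3(BJ)/def2-SVP in the gas phase that comes to -49.2 kcal/mol. The calculation also holds a reaction energy in electronic energy between the minima at the two ends of the path at B3LYP-D3(BJ)/def2-SVP in the gas phase that comes to -49.4 kcal/mol. The two sides show a reaction energy in electronic energy between the separate, relaxed molecules of the two sides at ωB97M-V/def2-TZVP//B3LYP-D3(BJ)/def2-SVP in the gas phase that comes to -61.3 kcal/mol. The blind forecast of -48.0 kcal/mol for the reaction energy in electronic energy between the separate, relaxed molecules of the two sides at ωB97M-V/def2-TZVP//B3LYP-D3(BJ)/def2-SVP in the gas phase was 13.3 kcal/mol too high.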